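Groups at the reacting atoms, straight off the drawing: `O=[S@:3]1[O:1][CH2:5][CH:7]=[CH:9][C@@H:4]1c1ccc(Br)cc1>>O=[S:3]=[O:1].Brc1ccc(/[CH:4]=[CH:9]/[CH:7]=[CH2:5])cc1`. C4 bears a para-bromophenyl group and one hydrogen, and it sits next to S3 on one side and C9 on the other. As drawn, from left to right, this step is a retro-hetero-Diels-Alder loss of sulfur dioxide from a sultine to a diene.

Notes on the reactant. The sultine is a ring of six atoms, running S3, O1, C5, C7, C9, C4 and back to S3. S3 bears one oxygen outside the ring, double-bonded, plus its single bonds to O1 and C4. C5 is a methylene carbon joined to O1 and C7. C7 and C9 bear one hydrogen each and share the one carbon-carbon double bond of the ring. S3 and C4 are both drawn as stereocentres. The bromine stands on the aryl ring, para to the ring carbon that bears C4, and no bond of that aryl ring changes. No atom carries a formal charge on either side.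

Now the bond changes. Two bonds break, C4-S3 and C5-O1, so the ring comes apart into two molecules. No bond forms between atoms that were unbonded in the reactant. O1-S3 rises to a double bond, and S3 now bears two double-bonded oxygens and nothing else: that is the sulfur dioxide. C4-C9 rises to a double bond, C7-C5 rises to a double bond, and C9-C7 drops to a single bond. That leaves an open chain with C5 as a terminal methylene and C4 bearing the aryl group and one hydrogen, with C4-C9 drawn trans. Neither product has a stereocentre.

Barriers from the reactant at its lowest located minimum, in electronic energy, in the gas phase, on geometries optimised at B3LYP-D3(BJ)/def2-SVP. This step's barrier reads 25.1 kcal/mol at M06-2X/def2-TZVP and 25.9 kcal/mol at ωB97M-V/def2-TZVP, a move by +0.8 kcal/mol. Over 82 steps of the class, computed alike, that change has a median of -0.1 kcal/mol; its middle eight tenths run from -0.9 kcal/mol to +0.4 kcal/mol: this step lies over the upper end of that span. The class's median move, -0.1 kcal/mol, is small: what counts on a next step of this class computed alike is the allowance: the barrier at M06-2X/def2-TZVP with the median added came within 0.8 kcal/mol of the barrier at ωB97M-V/def2-TZVP in eight of ten or more of these steps. On this step itself 25.1 kcal/mol with the median added gives 25.0 kcal/mol, 0.9 kcal/mol from the 25.9 kcal/mol at ωB97M-V/def2-TZVP: outside that allowance; taken as it is, the barrier at M06-2X/def2-TZVP misses that at ωB97M-V/def2-TZVP by 0.8 kcal/mol; this step is itself among the 82 steps counted.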